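`CC(C)O[C@@H:5]1[C:3](C)=[CH:4][S:1]1>>CC(C)O/[CH:5]=[C:3](\C)[CH:4]=[S:1]`

`C[C:3]1=[CH:4][S:1][C@H:5]1c1ccccn1>>C/[C:3]([CH:4]=[S:1])=[CH:5]\c1ccccn1`

The two reactions drawn here belong to one class: read from left to right, each is a four-electron ring opening of a 2H-thiete.

The single change between the two structures is the group on C5: the isopropoxy member has an isopropoxy group there, attached through its oxygen, and the 2-pyridyl member has a 2-pyridyl ring there, attached through the ring carbon beside the ring nitrogen. The rest of the two molecules is drawn alike. Each reactant is a ring of four atoms, S1, C4, C3 and C5, with a double bond between C3 and C4. C3 carries a methyl group, C4 a hydrogen, and C5 a hydrogen beside the changed group. In both reactions one bond breaks, S1-C5, and the ring opens. No two atoms that stood apart become bonded. C3-C5 rises to a double bond, C4-C3 drops to a single bond and S1-C4 rises to a double bond. The changed group sits directly on C5, one end of the bond that breaks. Each product is an open chain with sulfur at one end: S1 is doubly bonded to C4, C4 is joined to C3, which keeps its methyl group, and C3 is doubly bonded to C5, which keeps its hydrogen and the changed group.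

Either member's barrier starts from the reactant at its lowest located minimum; the numbers compared are barriers at B3LYP-D3(BJ)/def2-SVP in the gas phase; at 1.0 kcal/mol or less a gap counts as too close to call; both kinds of energy rest on the geometries computed at B3LYP-D3(BJ)/def2-SVP, and the harmonic frequencies are computed there too; the free energies are for 298.15 K, each molecule taken as an ideal gas at 1 atm.

In electronic energy, the isopropoxy member has a barrier of 8.8 kcal/mol and the 2-pyridyl member one of 19.7 kcal/mol; the isopropoxy member's is the lower by 10.9 kcal/mol.

The isopropoxy member comes to a barrier of 8.1 kcal/mol in free energy, the 2-pyridyl member to one of 19.1 kcal/mol: the isopropoxy member has the lower barrier, by 11.0 kcal/mol.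

Between electronic energy and free energy the two barriers move by -0.7 kcal/mol (the isopropoxy member) and -0.6 kcal/mol (the 2-pyridyl member); the 2-pyridyl member's barrier less the isopropoxy member's makes a gap of +10.9 kcal/mol before the change and of +11.0 kcal/mol after, a move of 0.1 kcal/mol.

Taking the counted pairs of the class together, 114 pairs of 91 reactions, barriers move by 1.2 kcal/mol in the median, gaps by 0.2 kcal/mol, each taken without its sign; in eight of ten pairs the gap moves by 0.5 kcal/mol at most; where the gap is called in electronic energy, in 72 pairs, the order holds in free energy in 69, turns in none and is too close to call in 3; this pair is one of those counted.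

With a further pair of the class in view, the gap in electronic energy stands for the gap in free energy, give or take 0.5 kcal/mol in eight cases of ten; a barrier by itself moves by 1.2 kcal/mol in the median, at least twice as far as a gap (0.2 kcal/mol); these numbers are on the change of the kind of energy alone, not on how true the harmonic treatment is.

This pair's gap moves by 0.1 kcal/mol, within the allowance of 0.5 kcal/mol; the isopropoxy member has the lower barrier in electronic energy and in free energy alike: the order holds.

How often such an estimate holds was counted on some computed cases of the class; for further cases it may hold less often.

The electronic barriers are better taken from ωB97M-V/def2-TZVP, which on the same geometries gives 14.4 kcal/mol for the isopropoxy member and 27.7 kcal/mol for the 2-pyridyl member.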